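`[H]/N=[C:9](\C(N)=O)[OH:5].C=[C:6]=[NH:1]`

The reacting carbon C9 of the first molecule carries the hydroxyl oxygen O5, a doubly bonded imine nitrogen and the carbonyl carbon of a primary amide group, while the ketenimine partner has its central carbon C6 between a methylene end and the imine nitrogen N1: `[H]/N=[C:9](\C(N)=O)[OH:5].C=[C:6]=[NH:1]>>[H]/N=[C:9](\C(N)=O)[NH:1][C:6](=C)[OH:5]`. A carbon-nitrogen bond forms, a carbon-oxygen bond forms, a carbon-oxygen bond breaks and a carbon-nitrogen double bond becomes a single bond: this pattern the step shares with the other members of its class, steps that start from two molecules, all from a public data set, all recomputed alike. For the class it counts which bonds change and which of them share an atom, nothing else in the molecules; no member has more than 10 non-hydrogen atoms. In the first molecule O5 bears a hydrogen, and N1 bears one in the second. C6 carries no hydrogen and is doubly bonded on both sides, to the methylene carbon and to N1. The bond N1-C9 forms between the nitrogen of the ketenimine and the carbon that holds the hydroxyl group. The new bond C6-O5 joins that hydroxyl oxygen to the central carbon of the ketenimine. C9-O5 breaks, and N1-C6 drops to a single bond. At the saddle point the reacting atoms N1, C9, O5 and C6 form a ring of four atoms. In the product N1 is an amine nitrogen linking C9 to C6; C9 bears N1 in place of O5, and C6 bears the hydroxyl oxygen O5 beside its double bond to the methylene end. The geometries come from B3LYP-D3(BJ)/def2-SVP; the barriers, electronic energies in the gas phase, count from the separated molecules. The barrier of this step: 62.3 kcal/mol at B3LYP/def2-SVP; 57.3 kcal/mol at B3LYP-D3(BJ)/def2-SVP; the move, -5.0 kcal/mol. For that change the class's median is -5.7 kcal/mol over 70 steps computed alike; eight of ten lie between -7.2 kcal/mol and -4.4 kcal/mol; this step lies inside that span. For a next step computed alike expect the barrier at B3LYP-D3(BJ)/def2-SVP within 1.5 kcal/mol of its barrier at B3LYP/def2-SVP plus the class's median: of the steps counted, eight of ten or more bear that out. On this step itself the barrier at B3LYP/def2-SVP lies 5.0 kcal/mol from the one at B3LYP-D3(BJ)/def2-SVP; the median added brings it to 56.6 kcal/mol, 0.7 kcal/mol away: within the allowance. This step is one of the 70 steps counted.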